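In `N#CC[N:6]=[N+:5]=[N-:4].CC(=O)N[CH:1]=[CH2:9]>>CC(=O)N[C@H:1]1[N:4]=[N:5][N:6](CC#N)[CH2:9]1` two new bonds form, N6-C9 and N4-C1; N6-N5 drops to a single bond, and C9-C1 drops to a single bond. As drawn, from left to right, this step is a 1,3-dipolar cycloaddition of an azide to an alkene. One molecule, `N#CC[N:6]=[N+:5]=[N-:4]`, is an organic azide: a chain of three nitrogens, N6, N5 and N4, in which N5 carries a formal positive charge and N4 a formal negative charge. N6, the end of the chain that bears a carbon, is attached to a methylene group that carries a cyano group. The other molecule, `[CH2:9]=[CH:1]NC(C)=O`, is an alkene with C1 and C9 as its two carbons. C1 bears one hydrogen and the nitrogen of an acetamide group, and C9 is a terminal methylene with no substituent. The product, `CC(=O)N[C@@H:1]1[CH2:9][N:6](CC#N)[N:5]=[N:4]1`, is a single molecule with a five-membered ring of three nitrogens and two carbons, read round as C1, N4, N5, N6, C9. In that ring N4 and N5 are joined by a double bond, and neither carries a formal charge. N6 has three single bonds, to N5, to C9 and to the methylene carbon of the cyanomethyl group. C1 is drawn as a stereocentre with one configuration. A reaction energy is the difference between the separate, relaxed molecules of the two sides; the comparison is of electronic energies in the gas phase; one set of geometries, optimised at B3LYP-D3(BJ)/def2-SVP, serves both levels. For this step the calculation gives a reaction energy of -28.1 kcal/mol at B3LYP-D3(BJ)/def2-SVP and of -31.7 kcal/mol at ωB97M-V/def2-TZVP: a shift of -3.6 kcal/mol. Over 636 counted steps of this class, the median shift is -2.8 kcal/mol and eight of ten fall between -3.9 kcal/mol and -1.6 kcal/mol; this step, one of those counted, lies inside that span. On a further step of the class, the reaction energy at ωB97M-V/def2-TZVP is estimated as the one at B3LYP-D3(BJ)/def2-SVP less 2.8 kcal/mol, with a margin of 1.2 kcal/mol (how far the span above reaches from its median); it is the shift's spread that the margin measures: how near either level comes to the true value is another matter. Applied to this step, the rule turns -28.1 kcal/mol into -30.9 kcal/mol (less 2.8 kcal/mol); the calculation at ωB97M-V/def2-TZVP has -31.7 kcal/mol, 0.8 kcal/mol away, inside the margin.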